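How high is the barrier when an aryl group passes from a boronate to a palladium centre? The case at hand is this step: `[Pd+:3](<-[OH:6][B-:5]1(OCCO1)[c:1]1ccc(cc1)F)([c:2]1cn(c(c(c1O)NC(=O)C1CCCCCC1)=O)Cc1ccc(F)cc1)<-[P:4](C)(C)C>>[Pd:3]([c:1]1ccc(cc1)F)([c:2]1c(c(NC(=O)C2CCCCCC2)c(=O)n(c1)Cc1ccc(cc1)F)O)(<-[OH:6][B:5]1OCCO1)<-[P:4](C)(C)C`. The step is an aryl transfer from boron to palladium (a transmetalation). Pd3-C1 forms and C1-B5 breaks. Palladium bears a formal positive charge, and it holds C2 of a pyridone ring, which also carries a hydroxyl group, an amide leading to a saturated carbocycle, and a fluorobenzyl group on its ring nitrogen. Pd3 carries trimethylphosphine through P4. Its remaining contact is O6, a hydroxyl that gives both electrons to the metal and stays bonded to B5. Boron bears a formal negative charge; around it stand O6, both oxygens of an ethanediol ring, and C1 of a fluorophenyl group. The calculation used OrbMol v2, a neural network potential.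

The forecaster, given the drawing alone, began with the metal: the C2 aryl is a strong donor holding O6 opposite itself, and the phosphine at P4 lies across from the open site that C1 must enter, which ought to make the incoming aryl sit less comfortably there than it would opposite a weak donor. Even so, it reasoned, a cationic, unsaturated metal held through O6 to an electron-rich boron has C1 well placed already, and the electron-poor palladium should pull strongly on the ipso carbon. It judged that the fluorine para to C1 trims the aryl's nucleophilicity only slightly, while the anionic boron keeps the C1-B5 bond polarized and easy to break, and the diol ring lets boron flatten readily as oxygen donation fills its emptying orbital. From this it pictured a compact saddle point, a ring through palladium, O6, B5 and C1, with a modest barrier. At that saddle point it saw C1 bridging both centres, with the breaking bond stretched somewhat past its normal length and the forming bond still longer than its final value. For the overall step it reckoned on a downhill electronic balance, as charge separation disappears and a strong metal-carbon bond replaces a weak one. It tempered that gain, however, on account of the mutually cis aryls, C1 opposite phosphine, and a weakly held neutral hydroxyborane.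

The zero is the starting form, the scale gas-phase electronic energy, unless said otherwise. The calculation finds a climb of 12.2 kcal/mol in electronic energy to the saddle point. Only one starting conformer was followed. Alongside it stands 10.6 kcal/mol as a free energy barrier after Grimme. The guess for the barrier, 13.0 kcal/mol, lay 0.8 kcal/mol too high.

At the top of the barrier C1 stands opposite P4, and O6 opposite C2. At the top of the barrier Pd3-C1 comes to 2.15 Å; it is 2.32 Å in the starting form and 2.04 Å in the final form. The forecast of 2.30 Å for the forming bond was 0.15 Å too long. In the starting form C1-B5 is 1.64 Å, at the top of the barrier 1.99 Å. The forecast of 1.85 Å for the breaking bond was 0.14 Å too short. The ring through palladium, O6, B5 and C1 can be followed further through its other distances and angles. In the starting form Pd3-O6 is 2.11 Å, at the top of the barrier 2.14 Å. The angle Pd3-C1-B5 is 87° in the starting form and 76° at the top of the barrier. In the starting form the angle C2-Pd3-O6 is 173°, at the top of the barrier 171°, in the final form 175°. Around boron, the oxygen framework can be read across the whole step. In the starting form B5-O6 is 1.56 Å, at the top of the barrier 1.46 Å, in the final form 1.39 Å. The sum of the three oxygen-boron-oxygen angles at B5 reads 341° at the top of the barrier, against 326° in the starting form and 360° in the final form.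

The energy balance between the ends completes the comparison. 0.2 kcal/mol in electronic energy parts the two ends, which count as level. Counted in free energy, end minus start is -1.7 kcal/mol. On end minus start the forecaster said -11.0 kcal/mol, which is 10.8 kcal/mol too low. The potential imitates ωB97M-V/def2-TZVPD. This account stops at the drawn end of the step. How the boronate binds, and what follows this step, was not computed.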